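The forecaster has the structures on the board, the bonds that change, the level and the medium. What it cannot see is any computed energy, length or charge. We write the step out in full: `[CH3:4][OH:8].C/[CH:9]=[N:1]/C>>[CH2:4]=[O:8].C[CH2:9][NH:1]C`. The step drawn here, read from left to right, is an uncatalysed transfer of two hydrogens from an alcohol to an imine. Partner A is `[CH3:4][OH:8]`, which bears C4, H4, H8 and O8, and partner B is `C/[CH:9]=[N:1]/C`, which bears N1 and C9.

Let us read the drawing slowly. Two bonds form, H4-C9 and H8-N1, and two break, H4-C4 and O8-H8, while C4-O8 rises to a double bond and C9-N1 drops to a single bond.

Now we follow the forecaster with only that much in hand. The forecaster pictured H4 moving as a hydride from C4 to C9 and H8 moving as a proton from O8 to N1 in one concerted motion. The forecaster judged the step to be roughly balanced in energy overall. It inferred that the transition state should sit near the middle of the path, with H4 about equally shared between C4 and C9. The forecaster guessed a stretched H4-C4 and a forming H4-C9 of close to the same length. The forecaster reasoned that neutral, unassisted hydride transfer from partner A would be hard on electronic grounds alone. It reasoned that the entropic cost of a tightly organised bimolecular passage would come on top of that. From these two considerations it guessed a figure for the barrier.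

Before any energy goes on the board, we need one convention: unless something else is named, an energy here is a free energy (low modes after Grimme, 1 M) at PBE0-D3(BJ)/def2-SVP on geometries from B3LYP-D3(BJ)/def2-SVP in the gas phase, and a barrier is counted from the separated molecules. How high is the climb? In the calculation, keeping the structures of the saddle point and of the minima on both sides as B3LYP-D3(BJ)/def2-SVP gave them, the barrier in free energy (low modes after Grimme, 1 M) above the separated molecules in the gas phase is 28.7 kcal/mol at B3LYP-D3(BJ)/def2-SVP, 38.9 kcal/mol at M06-2X/def2-TZVP, 39.1 kcal/mol at ωB97M-V/def2-TZVP, 36.9 kcal/mol at ωB97X-D/6-311+G(d,p) and 27.4 kcal/mol at PBE0-D3(BJ)/def2-SVP. The blind forecast of 38.0 kcal/mol for the barrier in free energy (low modes after Grimme, 1 M) above the separated molecules at PBE0-D3(BJ)/def2-SVP//B3LYP-D3(BJ)/def2-SVP in the gas phase was 10.6 kcal/mol too high. For the step as a whole we have a reaction energy of 1.1 kcal/mol in free energy (low modes after Grimme, 1 M) between the separate, relaxed molecules of the two sides at PBE0-D3(BJ)/def2-SVP//B3LYP-D3(BJ)/def2-SVP in the gas phase.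

We ask next what each partner pays to reach the saddle point. The electronic distortion energy of partner A at B3LYP-D3(BJ)/def2-SVP in the gas phase, 66.4 kcal/mol, is larger than that of partner B, 11.1 kcal/mol. Opposite that stands an electronic interaction energy of -57.5 kcal/mol between the two distorted partners at the transition state at B3LYP-D3(BJ)/def2-SVP in the gas phase.

Where does H4 stand at the saddle point? The optimised structure has H4-C9 measuring 1.53 Å at the transition state. The forecast of 1.35 Å for H4-C9 was 0.18 Å too short. On the other side of H4, the path takes us from H4-C4 measuring 1.11 Å at the reactant end of the path to H4-C4 measuring 1.28 Å at the transition state. The forecast of 1.38 Å for H4-C4 was 0.10 Å too long, which counts as a hit. The other transfer runs through H8, with O8-H8 measuring 1.40 Å and H8-N1 measuring 1.13 Å.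

For the electrons we turn to a scale of orders and charges: the bond orders are of Wiberg's kind, in the IAO basis and the charges are IAO charges, at B3LYP-D3(BJ)/def2-SVP. Between the heavy atoms we find C4-O8 with a bond order of 1.33 at the transition state and C9-N1 with a bond order of 1.41. On the carbon of partner A we set -0.16 e on C4 at the reactant end of the path beside -0.04 e on C4 at the transition state.

Let us now put the four transferring bonds on one scale. H4-C9 stands at 35% of its change in bond order, and H4-C4 stands at 37% of its change in bond order. O8-H8 stands at 67% of its change in bond order, and H8-N1 stands at 66% of its change in bond order. The four forming and breaking bonds have made 51% of their change in bond order on average. The blind forecast that the transition state would be central holds: the transition state is central.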